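`[CH:6]#[N+:2][S-:5].FC(F)(F)/[N:4]=[CH:3]/c1ccccc1`

Two bonds have to be made, C6-N4 and S5-C3, in this reaction: `[CH:6]#[N+:2][S-:5].FC(F)(F)/[N:4]=[CH:3]/c1ccccc1>>FC(F)(F)[N:4]1[CH:6]=[N:2][S:5][C@H:3]1c1ccccc1`. Read the drawing with me. N4 carries the trifluoromethyl group, C3 carries the phenyl ring, and S5 is bonded to N2. No bond is drawn as breaking outright: N4-C3 drops to a single bond, and C6-N2 drops to a double bond. The product has a five-membered ring. As drawn, from left to right, this step is a 1,3-dipolar cycloaddition of a nitrile sulfide to an imine.

How high is the saddle point between these two ends? Which kind of energy do you quote, and from which zero do you count? Those are the open questions for today.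

One convention before any number: barriers are counted from the separated molecules; unless something else is named they are given in electronic energy, in the gas phase, at ωB97M-V/def2-TZVP//B3LYP-D3(BJ)/def2-SVP. Then the calculation gives a barrier of 5.1 kcal/mol in electronic energy above the separated molecules at ωB97M-V/def2-TZVP//B3LYP-D3(BJ)/def2-SVP in the gas phase. Is that the barrier? It is one barrier among several, so walk along the kinds of energy with me. With zero-point energy you get a barrier of 6.2 kcal/mol in electronic energy with zero-point energy above the separated molecules at ωB97M-V/def2-TZVP//B3LYP-D3(BJ)/def2-SVP in the gas phase. For enthalpy you read a barrier of 5.5 kcal/mol in enthalpy above the separated molecules at ωB97M-V/def2-TZVP//B3LYP-D3(BJ)/def2-SVP in the gas phase.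

The free energy of activation is the free-energy difference between the transition state and the reactants at a stated temperature and standard state, the quantity that enters the rate constant. What does that give you? The harmonic treatment yields a barrier of 17.6 kcal/mol in free energy (harmonic, 1 atm) above the separated molecules at ωB97M-V/def2-TZVP//B3LYP-D3(BJ)/def2-SVP in the gas phase. Now treat the low modes on their own terms, and the figure is a barrier of 18.2 kcal/mol in free energy (low modes after Grimme, 1 atm) above the separated molecules at ωB97M-V/def2-TZVP//B3LYP-D3(BJ)/def2-SVP in the gas phase. What about the standard state? Keep those low modes and take the other standard state: you arrive at a barrier of 16.3 kcal/mol in free energy (low modes after Grimme, 1 M) above the separated molecules at ωB97M-V/def2-TZVP//B3LYP-D3(BJ)/def2-SVP in the gas phase.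

From where is all this counted, though? So far from the separated molecules. The two partners also form a complex, and that minimum is a starting point of its own. Measured from it, the saddle point has a barrier of 11.9 kcal/mol in electronic energy above the complex of the two partners at ωB97M-V/def2-TZVP//B3LYP-D3(BJ)/def2-SVP in the gas phase. The same starting point gives a barrier of 13.8 kcal/mol in free energy (low modes after Grimme, 1 atm) above the complex of the two partners at ωB97M-V/def2-TZVP//B3LYP-D3(BJ)/def2-SVP in the gas phase.

How far apart do the two zeros lie? Counted from the complex of the two partners the barrier in electronic energy at B3LYP-D3(BJ)/def2-SVP in the gas phase is 8.5 kcal/mol higher than counted from the separated molecules. Keep basis-set superposition in mind: with a double-zeta basis, partners that sit close use each other's basis functions, so the complex and the saddle point both come out a few kcal/mol too low relative to the separated molecules.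

Where does the step lead? The drawing ends at the ring. The step has a -30.3 kcal/mol reaction energy in electronic energy between the minima at the two ends of the path at B3LYP-D3(BJ)/def2-SVP in the gas phase. The step also has a -37.5 kcal/mol reaction energy in electronic energy between the minima at the two ends of the path at ωB97M-V/def2-TZVP//B3LYP-D3(BJ)/def2-SVP in the gas phase.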